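Put yourself beside a forecaster who has only two drawings to go on, the ether `C=COC/C=C\c1cccnc1` and the aldehyde `C=C[C@H](CC=O)c1cccnc1`. The forecaster thought at once of six atoms acting as one cycle. You can trace that cycle yourself in the labelled reaction, `c1cncc(/[CH:9]=[CH:3]\[CH2:2][O:8][CH:5]=[CH2:1])c1>>c1cncc([C@@H:9]([CH2:1][CH:5]=[O:8])[CH:3]=[CH2:2])c1`. Start at C1, the free end of the vinyl group, go on to C5, to the oxygen O8, to the methylene carbon C2, then to C3 and C9. C9 bears the pyridine ring. C1-C9 is the new bond, and O8-C2 breaks. C5-O8 rises to a double bond, and so does C2-C3. C1-C5 drops to a single bond, and so does C3-C9. The path that was asked for takes the six reacting atoms through a boat.

What did the forecaster make of the pyridine ring on C9? The forecaster reasoned that an aryl group on that carbon should steady the allyl fragment as the carbon-oxygen bond lets go. It therefore expected a somewhat dissociative saddle point, with the breaking bond already stretched and the forming bond still long. From that thought came its two guessed distances.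

And the height of the barrier? The forecaster reasoned that a boat should cost more than a chair of the same family, and that the aryl group should give something back. It expected the two effects to leave the barrier close to what this family of rearrangements would usually ask.

How far along should the saddle point lie? The forecaster argued that the new carbonyl group should make the step release energy, so that bond formation would stand before its midpoint. It judged that the overall progress would be roughly balanced, and its guess was a central transition state.

Now you can turn to the calculation, beginning with the geometry. Take the carbon-carbon contact, where the optimised saddle point shows C1-C9 measuring 2.50 Å at the transition state. For this distance, the forecast of 2.35 Å for C1-C9 was 0.15 Å too short, which counts as a hit. At the other end of the journey you find C1-C9 measuring 1.54 Å at the product end of the path.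

What about the ether bond? It starts with O8-C2 measuring 1.42 Å at the reactant end of the path, and the saddle point has O8-C2 measuring 2.03 Å at the transition state. The forecast of 1.95 Å for O8-C2 was 0.08 Å too short, which counts as a hit.

Next comes the energy, and you need a convention for it: unless something else is named, an energy here is an enthalpy at B3LYP-D3(BJ)/def2-TZVP on geometries from B3LYP-D3(BJ)/def2-SVP in the gas phase, and a barrier is counted from the reactant at its lowest located minimum. The climb through the boat comes out as a barrier of 29.8 kcal/mol in enthalpy above the reactant at its lowest located minimum at B3LYP-D3(BJ)/def2-TZVP//B3LYP-D3(BJ)/def2-SVP in the gas phase. On the height of that climb, the blind forecast of 29.0 kcal/mol for the barrier in enthalpy above the reactant at its lowest located minimum at B3LYP-D3(BJ)/def2-TZVP//B3LYP-D3(BJ)/def2-SVP in the gas phase was 0.8 kcal/mol too low, which counts as a hit. Beyond the saddle point the calculation finds a reaction energy in enthalpy between the separate, relaxed molecules of the two sides at B3LYP-D3(BJ)/def2-TZVP//B3LYP-D3(BJ)/def2-SVP in the gas phase that comes to -13.3 kcal/mol.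

How far have the bonds come at the top? A word on terms before you look: by bond order is meant the Wiberg bond order in the IAO basis, by charge the IAO charge, at B3LYP-D3(BJ)/def2-SVP. In the computed structure you meet a bond order of 0.27 for C1-C9 at the transition state and a bond order of 0.34 for O8-C2. Counted as progress, C1-C9 has made 27% of its change in bond order, whereas O8-C2 has made 64% of its change in bond order. As for the sequence, along the path C1-C9 lags behind O8-C2, and the path runs in one stage. The four bonds of the cycle that only change their order stand at a bond order of 1.44 for C5-O8 at the transition state, a bond order of 1.46 for C2-C3 and a bond order of 1.51 for C1-C5, with a bond order of 1.45 for C3-C9. Over the bond that is made and the bond that is given up, the two forming and breaking bonds have made 45% of their change in bond order on average. Where on the path does that place the saddle point? The blind forecast that the transition state would be central holds: the saddle point is central. For steps of this kind the more reliable ωB97M-V/def2-TZVP puts the barrier about 8 kcal/mol higher than B3LYP-D3(BJ)/def2-TZVP does.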